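What can be read off the drawing before any number is asked for? The reactant is `C=[N:3]/C(N)=[CH:4]\[CH:7]=C`. C4 is an alkene carbon that carries one hydrogen and the vinyl group, which is attached through C7. Its double-bond partner is a carbon that bears an amino group and N3. N3 in turn is doubly bonded to a terminal methylene group. So C4, the amino-bearing carbon and N3 stand in a row, and C7 hangs on the carbon end of that row.

The product is `[H]/[C-:4]=C(\N)[N+:3](=C)[CH:7]=C`. Here C7 sits on the nitrogen end. C7-N3 forms, and C4-C7 breaks. As drawn, N3 now carries a positive formal charge and C4 a negative one, with its hydrogen still on it.

What would one expect from this alone? A forecaster who saw only the structures reasoned that the vinyl group would have to cross a small cyclic arrangement with no orbital help. It expected the charge-separated product to be costly, since it thought that the lone pair left on C4 could not spread into the neighbouring pi system. It reasoned that nothing in the gas phase would screen the charges. From such a costly product the forecaster inferred that the transition state should come late. It expected C4-C7 to change before C7-N3, with the nitrogen closing in only once the vinyl group would have largely detached. The forecaster judged a free vinyl fragment to be still more costly, so it expected no intermediate and a path in one stage. The barrier was expected to be the cost of the product plus an extra amount.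

A sceptic needs conventions before figures. On energies, barriers are counted from the minimum at the reactant end of the path; unless something else is named they are given in electronic energy, in the gas phase, at B3LYP-D3(BJ)/def2-SVP. On the bonds, the bond orders are of Wiberg's kind, in the IAO basis and the charges are IAO charges.

Where do the atoms stand near the start of the stretch, and what is the energy there? In the calculation, at 25% of the stretch of the path in which the bonds change the electronic energy at B3LYP-D3(BJ)/def2-SVP in the gas phase is 20.6 kcal/mol above the minimum at the reactant end of the path, with C7-N3 at 2.40 Å (bond order 0.03), C4-C7 at 1.50 Å (1.02).

The next thing to know is where the top of the path lies. The transition state comes at 76% of the stretch of the path in which the bonds change. How high is it? The saddle point stands for a barrier of 85.3 kcal/mol in electronic energy above the minimum at the reactant end of the path at B3LYP-D3(BJ)/def2-SVP in the gas phase. Does a second method say something else? On the same geometry it yields a barrier of 84.8 kcal/mol in electronic energy above the minimum at the reactant end of the path at ωB97M-V/def2-TZVP//B3LYP-D3(BJ)/def2-SVP in the gas phase.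

What is left of the two bonds at the product end, and what does the molecule cost there? The computed path shows that at 100% of the stretch of the path in which the bonds change the electronic energy at B3LYP-D3(BJ)/def2-SVP in the gas phase is 74.5 kcal/mol above the minimum at the reactant end of the path, with C7-N3 at 1.46 Å (bond order 0.95), C4-C7 at 2.52 Å (0.09).

Now the forecast can be held against all this. As to the height, the blind forecast of 58.0 kcal/mol for the barrier in electronic energy above the minimum at the reactant end of the path at B3LYP-D3(BJ)/def2-SVP in the gas phase was 27.3 kcal/mol too low. The blind forecast that the transition state would be late holds: judged by how far the bond changes have come, the transition state is late. On the number of stages: the forecast that the path would run in one stage holds: along the path the bonds change in one stage. And which bond goes before the other? For each bond there is a midpoint: C7-N3 reaches half of its change at 60% of the stretch of the path in which the bonds change, and C4-C7 reaches half of its change at 74% of that stretch. The sequence itself: the blind forecast that C4-C7 would change before C7-N3 along the path has the numbers leaning against it: they put C7-N3 ahead, though not by enough on every measure for a firm call.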